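How high is the barrier of the step `C1N(c2c(cccc2)OC)CCN(CCN(C(c2cccc(c2)C)=O)[c:2]2[cH:7][cH:4]ccn2)C1.[CH3:5]>>c1cc(OC)c(cc1)N1CCN(CC1)CCN([C:2]1=NC=C[CH:4][C@@H:7]1[CH3:5])C(c1cccc(C)c1)=O`, and how long is the forming C7-C5 bond at its transition state? The forecaster reasoned that the new bond would turn C7 into a saturated centre and take the ring out of its delocalised π system. The drawing shows an attack of a small carbon radical at a carbon of a six-membered aromatic ring. As drawn, C7-C5 forms, while C7-C4 and C2-C7 drop to single bonds.

The forecaster expected this loss to give the step a real electronic barrier, close to that of addition to benzene. The forecaster judged the methyl radical roughly neutral in polarity, so polar effects should be small. Spin on C2 might gain slight stabilisation from the amide nitrogen. The acylated nitrogen should be a weak donor, and the substituent should add some hindrance beside C7. The forecaster concluded that these influences would nearly cancel. The forecaster reasoned that bringing two species together at a standard state would cost much translational and rotational entropy, and that this free-energy cost would come on top of the electronic barrier. The forecaster thought the step would be moderately exothermic, so the transition state should be somewhat early and the forming C7-C5 bond should be long.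

As to the numbers, the measure is gas-phase free energy (1 atm, 298 K, low modes after Grimme), from the separated molecules. Behind both geometries and energies stands a neural network potential named OrbMol v2. This addition has a 19.3 kcal/mol barrier. The blind forecast of 18.5 kcal/mol for the barrier proved 0.8 kcal/mol too low. The calculation also finds a reaction energy of -6.2 kcal/mol between the separated, relaxed molecules of both sides. The path was followed from a single starting conformer.

Turning to the geometry, the ring of the substrate shows C7-C4 at 1.38 Å at the reactant end of the path and C2-C7 at 1.40 Å at the start of the path. Then come C7-C4 at 1.41 Å at the saddle and C2-C7 at 1.42 Å in the transition structure. Beyond them stand C7-C4 at 1.50 Å at the end of the path and C2-C7 at 1.51 Å in the path's last minimum. The new bond gives C7-C5 of length 1.54 Å at the product end of the path. The length asked about is C7-C5 at 2.20 Å at the transition state. The guess of 2.28 Å for C7-C5 lay 0.08 Å too long. The potential approximates ωB97M-V with def2-TZVPD. The energy of the separated reactants was raised by four tenths of a kcal/mol, to agree with DFT on similar steps.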